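Two carbon-carbon bonds have to be made in `FC(F)(F)/[CH:7]=[CH:2]/CCC/[CH:5]=[C:9](\Cl)[CH:3]=[CH2:8]>>FC(F)(F)[C@H:7]1[CH2:8][CH:3]=[C:9](Cl)[C@@H:5]2CCC[C@@H:2]21`: C8-C7 and C5-C2. C8 is the methylene end of the four-carbon unit C5, C9, C3, C8, in which C9 carries the chlorine. C5 is the other end of that unit and bears one hydrogen. C3 and C9 stand in the middle of the unit and take part in neither new bond. C7 carries the trifluoromethyl group and is doubly bonded to C2. Each new bond joins one end of the four-carbon unit to one carbon of the C7-C2 double bond. A chain of three methylene groups runs from C2 to C5, so both reacting units belong to one molecule. Beside the two new bonds, C8-C3 drops to a single bond, C9-C5 drops to a single bond, C7-C2 drops to a single bond, and C3-C9 rises to a double bond. The drawn product has a six-membered ring and a five-membered ring that share one carbon-carbon bond. Its six-membered ring holds one double bond, and the chlorine stands on that double bond. The drawn product also has three stereocentres. As drawn, from left to right, this step is an intramolecular Diels-Alder reaction.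

The account now runs along the path, from the reactant end to the product end. For the energies, energies are given in electronic energy at B3LYP-D3(BJ)/def2-SVP in the gas phase and a barrier is counted from the minimum at the reactant end of the path, unless something else is named. For the bonds, the bond orders are of Wiberg's kind, in the IAO basis. Where does the transition state lie? The transition state comes at 47% of the stretch of the path in which the bonds change. At this saddle point the ring fusion at C5-C2 is cis. The distances to look at there are those of C8 to C7 and of C5 to C2. At 47% of the stretch of the path in which the bonds change, the electronic energy at B3LYP-D3(BJ)/def2-SVP in the gas phase is 20.7 kcal/mol above the minimum at the reactant end of the path, with C8-C7 at 2.29 Å (bond order 0.34), C5-C2 at 2.23 Å (0.34). How high is the barrier to this point? The calculation gives a barrier of 20.7 kcal/mol above the minimum at the reactant end of the path, in electronic energy at B3LYP-D3(BJ)/def2-SVP in the gas phase. Beside it stands a barrier of 24.9 kcal/mol above the minimum at the reactant end of the path, in electronic energy at ωB97M-V/def2-TZVP//B3LYP-D3(BJ)/def2-SVP in the gas phase. How far have the two forming bonds come at the transition state? At the transition state the two forming bonds stand, on average, at 35% of their change in bond order; under 40% counts as early and over 60% as late, so it is early; the per cent of the stretch measures something else, the place on the way. Do C8-C7 and C5-C2 change together, or one after the other? Along the path C5-C2 and C8-C7 change together. For the place of each bond on the way, C8-C7 reaches half of its change at 56% of the stretch of the path in which the bonds change, and C5-C2 reaches half of its change at 56% of that stretch. The path runs in one stage. The next point concerns the same atoms, C8 with C7 and C5 with C2. At 97% of the stretch of the path in which the bonds change, the electronic energy at B3LYP-D3(BJ)/def2-SVP in the gas phase is 17.9 kcal/mol below the minimum at the reactant end of the path, with C8-C7 at 1.70 Å (bond order 0.92), C5-C2 at 1.67 Å (0.91). At 97% of that stretch the path is not yet at its end: the energy there lies 19.4 kcal/mol above the minimum at the product end of the path. The step has a -37.3 kcal/mol reaction energy between the minima at the two ends of the path, in electronic energy at B3LYP-D3(BJ)/def2-SVP in the gas phase.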